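`C[Si](C)(C)O[CH2:9][CH2:7][O:2][CH:5]=[O:6]>>C[Si](C)(C)O[CH:9]=[CH2:7].[O:2]=[CH:5][OH:6]`

`COC(=O)c1ccc([CH2:9][CH2:7][O:2][CH:5]=[O:6])cc1>>COC(=O)c1ccc([CH:9]=[CH2:7])cc1.[O:2]=[CH:5][OH:6]`

As drawn, from left to right, either reaction is an ester pyrolysis (syn elimination of an acid from a carboxylic or carbonic ester).

One group separates the two structures, and it stands on C9. The trimethylsiloxy member has there an oxygen atom bonded to a silicon atom that carries three methyl groups. The 4-(methoxycarbonyl)phenyl member has there a phenyl ring, bonded through one ring carbon, with a methoxycarbonyl group at the ring position opposite that carbon. The remainder is common to both molecules, each of which is a formate ester: O2 is bonded to the formyl carbon C5, which carries the carbonyl oxygen O6, and O2 is also bonded to the methylene carbon C7, which is joined to C9. C9 bears the hydrogen H9.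

In both reactions the H9-O6 bond forms, while the H9-C9 bond and the C7-O2 bond break. C9-C7 rises to a double bond, O2-C5 rises to a double bond, and C5-O6 drops to a single bond. At the transition state the reacting atoms H9, C9, C7, O2, C5 and O6 form a ring of six atoms. The varied group is therefore attached directly to a reacting atom, C9, whose bonds to H9 and to C7 both change.

Each reaction gives formic acid, built from O2, C5, O6 and H9, and an alkene built from C7 and C9. The varied group stays on C9 in that alkene, which is a silyl vinyl ether for the trimethylsiloxy member and a substituted styrene for the 4-(methoxycarbonyl)phenyl member.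

Which barrier is the lower is said only for gaps over 1.0 kcal/mol; the energies at both levels rest on the geometries optimised at B3LYP-D3(BJ)/def2-SVP; both members' barriers are counted from the reactant at its lowest located minimum; electronic energy and the gas phase apply to every barrier here.

At B3LYP-D3(BJ)/def2-SVP the calculation gives 52.1 kcal/mol for the trimethylsiloxy member and 45.1 kcal/mol for the 4-(methoxycarbonyl)phenyl member; the gap is 7.0 kcal/mol, and the lower barrier is the 4-(methoxycarbonyl)phenyl member's.

The trimethylsiloxy member comes to a barrier of 51.2 kcal/mol at B3LYP-D3(BJ)/def2-TZVP, the 4-(methoxycarbonyl)phenyl member to one of 45.0 kcal/mol, a gap of 6.2 kcal/mol with the 4-(methoxycarbonyl)phenyl member as the lower.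

With the change of level the trimethylsiloxy member's barrier moves by -0.9 kcal/mol and the 4-(methoxycarbonyl)phenyl member's by -0.1 kcal/mol; taken as the 4-(methoxycarbonyl)phenyl member's barrier less the trimethylsiloxy member's, the gap is -7.0 kcal/mol at B3LYP-D3(BJ)/def2-SVP and -6.2 kcal/mol at B3LYP-D3(BJ)/def2-TZVP, a move of 0.8 kcal/mol.

Among 157 counted pairs that 169 reactions of the class form, 1.2 kcal/mol is the median size of a barrier's move and 0.5 kcal/mol that of a gap's; eight of ten gaps move by 1.2 kcal/mol or less; counted over the 105 pairs whose gap is called at B3LYP-D3(BJ)/def2-SVP: the same order at B3LYP-D3(BJ)/def2-TZVP in 94, the other order in none, too close to call in 11; this pair is among those counted.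

Should a further pair of this class come up, take the gap at B3LYP-D3(BJ)/def2-SVP as the estimate of the gap at B3LYP-D3(BJ)/def2-TZVP, usually to within 1.2 kcal/mol; against a gap's 0.5 kcal/mol, a barrier's own median move is 1.2 kcal/mol: twice as much or more; none of these numbers says how accurate either level is.

With 0.8 kcal/mol, the move of this pair's gap lies within the allowance of 1.2 kcal/mol; and the order stands: the lower barrier is the 4-(methoxycarbonyl)phenyl member's at B3LYP-D3(BJ)/def2-SVP and at B3LYP-D3(BJ)/def2-TZVP.

How often such an estimate holds was counted on some computed cases of the class; for further cases it may hold less often.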